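Here is what we have on the board: `C/[N+:6]([O-:2])=[CH:9]/c1cccc(C(F)(F)F)c1.FC[C:4]#[CH:1]>>C[N:6]1[O:2][C:4](CF)=[CH:1][C@@H:9]1c1cccc(C(F)(F)F)c1`. Let us start with the groups on the reacting atoms. C9 carries one hydrogen and an aryl ring with a trifluoromethyl group in the meta position, and it is double-bonded to N6. N6 carries a methyl group and a formal positive charge, and O2 next to it carries a formal negative charge. On the other partner, C1 is the terminal carbon of the triple bond and bears a hydrogen, while C4 bears the fluoromethyl group.

Two bonds form, C9-C1 and O2-C4. As drawn, C9-N6 drops to a single bond, and C1-C4 goes from a triple bond to a double bond. The product ring holds five atoms: N6, O2, C4, C1 and C9.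

The step drawn here, read from left to right, is a 1,3-dipolar cycloaddition of a nitrone to an alkyne.

One would expect the trifluoromethyl group to pull on the ring only modestly, and the fluoromethyl group should not strongly activate the triple bond. The forecaster reasoned that neither partner was strongly polarized and that the barrier should reflect this. The forecaster reasoned that turning a triple bond and a carbon-nitrogen double bond into two new sigma bonds should release a great deal of energy. It expected the ring double bond next to the oxygen lone pair to add some stabilisation, and it thought the loss of the nitrone's own stabilisation should offset part of this.

Now we fix our convention: the setting, unless another is named: electronic energy, ωB97M-V/def2-TZVP//B3LYP-D3(BJ)/def2-SVP, the gas phase, with a barrier measured from the separated molecules. The calculation gives this saddle point a barrier of 12.5 kcal/mol above the separated molecules, in electronic energy at ωB97M-V/def2-TZVP//B3LYP-D3(BJ)/def2-SVP in the gas phase. The blind forecast of 17.0 kcal/mol for the barrier in electronic energy above the separated molecules at ωB97M-V/def2-TZVP//B3LYP-D3(BJ)/def2-SVP in the gas phase came out 4.5 kcal/mol too high.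

Where do we start counting? The two partners also form a complex at the reactant end of the path, and from that minimum we get a barrier of 18.6 kcal/mol above the complex of the two partners, in electronic energy at ωB97M-V/def2-TZVP//B3LYP-D3(BJ)/def2-SVP in the gas phase. Counted from the complex of the two partners the barrier in electronic energy at B3LYP-D3(BJ)/def2-SVP in the gas phase is 7.9 kcal/mol higher than counted from the separated molecules. The depth of the complex is no sharp number here: in a double-zeta basis close partners borrow each other's basis functions, and that lowers both the complex and the transition state by a few kcal/mol against the separated molecules.

Next we hold the geometries still and change only the method. The barrier in electronic energy above the separated molecules in the gas phase, always with the saddle point and the minima on both sides as optimised at B3LYP-D3(BJ)/def2-SVP, comes to 8.5 kcal/mol at B3LYP-D3(BJ)/def2-SVP, 15.1 kcal/mol at B3LYP/6-31G(d), 13.2 kcal/mol at B3LYP-D3(BJ)/def2-TZVP and 12.5 kcal/mol at ωB97M-V/def2-TZVP. Taking the shifts one at a time, from B3LYP-D3(BJ)/def2-SVP to B3LYP/6-31G(d)//B3LYP-D3(BJ)/def2-SVP the barrier, counted from the separated molecules, rises by 6.6 kcal/mol; both barriers are in electronic energy in the gas phase. Likewise, from B3LYP-D3(BJ)/def2-SVP to B3LYP-D3(BJ)/def2-TZVP//B3LYP-D3(BJ)/def2-SVP the barrier, counted from the separated molecules, rises by 4.7 kcal/mol; both barriers are in electronic energy in the gas phase.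

Last, we surround the molecules with a continuum. Going from the gas phase to a conductor-like polarizable continuum model of acetonitrile at B3LYP-D3(BJ)/def2-SVP, in electronic energy, raises the barrier, counted from the separated molecules, by 3.5 kcal/mol, and going from the gas phase to the SMD (solvation model based on density) continuum model of acetonitrile at B3LYP-D3(BJ)/def2-SVP, in electronic energy, raises the barrier, counted from the separated molecules, by 3.0 kcal/mol. Then the second medium: going from the gas phase to a conductor-like polarizable continuum model of toluene at B3LYP-D3(BJ)/def2-SVP, in electronic energy, raises the barrier, counted from the separated molecules, by 1.9 kcal/mol, and going from the gas phase to the SMD (solvation model based on density) continuum model of toluene at B3LYP-D3(BJ)/def2-SVP, in electronic energy, raises the barrier, counted from the separated molecules, by 2.0 kcal/mol.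

Now we follow the step to where it leads. The path ends with a reaction energy of -42.8 kcal/mol between the minima at the two ends of the path, in electronic energy at ωB97M-V/def2-TZVP//B3LYP-D3(BJ)/def2-SVP in the gas phase. We note a reaction energy of -37.9 kcal/mol between the minima at the two ends of the path, in electronic energy at B3LYP-D3(BJ)/def2-SVP in the gas phase. The board also takes a reaction energy of -48.9 kcal/mol between the separate, relaxed molecules of the two sides, in electronic energy at ωB97M-V/def2-TZVP//B3LYP-D3(BJ)/def2-SVP in the gas phase. The blind forecast of -42.0 kcal/mol for the reaction energy in electronic energy between the separate, relaxed molecules of the two sides at ωB97M-V/def2-TZVP//B3LYP-D3(BJ)/def2-SVP in the gas phase came out 6.9 kcal/mol too high.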